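In `[H]/N=[C:3]1/O[NH:9][C:2](=O)[CH:5]1C>>C[CH:5]=[C:2]=O.[H]/N=[C:3]1/O[NH:9]1`, the bond to be made is N9-C3 and the bonds to be broken are C5-C3 and N9-C2. The class of this step gathers steps that start from one molecule, drawn from two public data sets and recomputed alike, in each of which, as here, a carbon-nitrogen bond forms, a carbon-carbon bond breaks, a carbon-nitrogen bond breaks and a carbon-carbon single bond becomes a double bond. Of a structure only the changing bonds, and which of them have an atom in common, decide on membership; 10 non-hydrogen atoms is the largest member's size.

What does the reactant hold at these atoms? It is a five-membered ring of C3, an oxygen, N9, C2 and C5. C3 is bonded to the ring oxygen and carries an imine nitrogen outside the ring, double-bonded to C3 and bearing a hydrogen. N9 bears a hydrogen and is bonded to the ring oxygen. C2 is a carbonyl carbon, and C5 bears a methyl group and a hydrogen.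

Where does the ring open? Both bonds that break are ring bonds, and they flank the C5-C2 bond. The new bond N9-C3 joins two atoms that are each bonded to the ring oxygen. At the saddle point the reacting atoms C2, C3, C5 and N9 form a ring of four atoms.

What is new in the products? Two molecules come out of the one. C5-C2 rises to a double bond, which makes a ketene: C2 bears C5 and the carbonyl oxygen, and C5 bears the methyl group and a hydrogen. N9-C3 closes a three-membered ring of C3, N9 and the oxygen, with the imine nitrogen on C3 and a hydrogen on N9.

Electronic energies in the gas phase, barriers from the minimum at the reactant end of the path; both levels on geometries from B3LYP-D3(BJ)/def2-SVP. +0.9 kcal/mol: by so much this step's barrier moves from M06-2X/def2-TZVP, 95.6 kcal/mol, to ωB97M-V/def2-TZVP, 96.5 kcal/mol. Over 419 steps of the class, computed alike, that change has a median of +0.1 kcal/mol; its middle eight tenths run from -1.2 kcal/mol to +1.2 kcal/mol: this step lies inside that span. In the median the class hardly moves, by +0.1 kcal/mol: what matters is the allowance; the barrier at ωB97M-V/def2-TZVP of a next step computed alike is estimated by its barrier at M06-2X/def2-TZVP with the class's median added, give or take 1.3 kcal/mol: in the class itself that held for eight of ten or more of the steps. Left as it stands, this step's 95.6 kcal/mol at M06-2X/def2-TZVP lies 0.9 kcal/mol from its barrier at ωB97M-V/def2-TZVP; adding the median gives 95.7 kcal/mol and leaves 0.8 kcal/mol: within the allowance. This step is one of the 419 steps counted.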